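The job in `CO[C:1](=O)[C@@:5]1(C)[CH:7]=[CH:2][C:8](C=O)=[CH:6]1>>CO[C:1](=O)[C@@H:7]1[C:5](C)=[CH:6][C:8](C=O)=[CH:2]1` is to make C1-C7 and break C1-C5. Reading the drawing the way I read any substrate, C1 is the carbonyl carbon of the methyl ester, and it starts out on C5, a ring carbon that also carries a methyl group. That makes C5 a quaternary stereocentre. C7 is its neighbour in the five-membered ring and holds one hydrogen, which it keeps. The ester group therefore moves from C5 to the adjacent ring carbon, and C7 is the stereocentre of the product.

The rest of the ring has to reorganise as well. C5-C6 rises to a double bond and C2-C8 rises to a double bond. C7-C2 drops to a single bond and C8-C6 drops to a single bond. The aldehyde group stays on C8 throughout, and the methyl group stays on C5.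

As drawn, from left to right, this step is a [1,5]-sigmatropic shift of an acyl group around a cyclopentadiene ring.

Two practical questions come out of that drawing. How high is the pass for this step, and where does the product sit relative to the starting material? A third question matters to anyone who takes such a number from a paper: how much does the answer depend on the level used?

The saddle point and the minima on both sides were optimised at B3LYP-D3(BJ)/def2-SVP, and every other level here is a single-point energy on those structures. What follows is electronic energy at B3LYP-D3(BJ)/def2-SVP in the gas phase, with each barrier counted from the reactant at its lowest located minimum, wherever nothing else is named. For this step, the calculation finds a barrier that comes to 28.7 kcal/mol in electronic energy above the reactant at its lowest located minimum at B3LYP-D3(BJ)/def2-SVP in the gas phase. The step closes with a reaction energy of -3.7 kcal/mol in electronic energy between the reactant and the product, each at its lowest located minimum at B3LYP-D3(BJ)/def2-SVP in the gas phase.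

What does a second level make of the same saddle point? Next comes a barrier that comes to 29.3 kcal/mol in electronic energy above the reactant at its lowest located minimum at M06-2X/def2-TZVP//B3LYP-D3(BJ)/def2-SVP in the gas phase. Beside it stands a reaction energy of -3.1 kcal/mol in electronic energy between the reactant and the product, each at its lowest located minimum at M06-2X/def2-TZVP//B3LYP-D3(BJ)/def2-SVP in the gas phase. Going from B3LYP-D3(BJ)/def2-SVP to M06-2X/def2-TZVP//B3LYP-D3(BJ)/def2-SVP, in electronic energy in the gas phase, moves the barrier, counted from the reactant at its lowest located minimum, by 0.6 kcal/mol: the two values count as about the same.

And a third level? Here the step has a barrier that comes to 27.7 kcal/mol in electronic energy above the reactant at its lowest located minimum at PBE0-D3(BJ)/def2-TZVP//B3LYP-D3(BJ)/def2-SVP in the gas phase. Its energy from end to end is a reaction energy of -3.8 kcal/mol in electronic energy between the reactant and the product, each at its lowest located minimum at PBE0-D3(BJ)/def2-TZVP//B3LYP-D3(BJ)/def2-SVP in the gas phase.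

That leaves the fourth level. The saddle point now stands at a barrier that comes to 31.2 kcal/mol in electronic energy above the reactant at its lowest located minimum at ωB97M-V/def2-TZVP//B3LYP-D3(BJ)/def2-SVP in the gas phase. The two minima are separated by a reaction energy of -2.8 kcal/mol in electronic energy between the reactant and the product, each at its lowest located minimum at ωB97M-V/def2-TZVP//B3LYP-D3(BJ)/def2-SVP in the gas phase. Going from B3LYP-D3(BJ)/def2-SVP to ωB97M-V/def2-TZVP//B3LYP-D3(BJ)/def2-SVP, in electronic energy in the gas phase, raises the barrier, counted from the reactant at its lowest located minimum, by 2.5 kcal/mol.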